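The reaction as drawn, with the groups on its reacting atoms in view, is `[CH3:9][OH:4].CC(C)CC/[CH:5]=[N:7]/C>>[CH2:9]=[O:4].CC(C)CC[CH2:5][NH:7]C`. As drawn, from left to right, this step is an uncatalysed transfer of two hydrogens from an alcohol to an imine.

What stands on the left? Methanol, `[CH3:9][OH:4]`, has C9 as its methyl carbon, with H9 among the three hydrogens there, and O4 as its hydroxyl oxygen, which bears H4. The imine, `C/[N:7]=[CH:5]/CCC(C)C`, has a double bond between C5 and N7. C5 bears one hydrogen and a chain of two methylene groups that ends in an isopropyl group; N7 bears a methyl group.

What stands on the right? Formaldehyde, `[CH2:9]=[O:4]`, has two hydrogens on C9 and a double bond between C9 and O4. The amine, `C[NH:7][CH2:5]CCC(C)C`, has a methylene carbon at C5, with the former H9 as one of its two hydrogens, and N7 bears the former H4, the methyl group and C5.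

Which bonds differ between the two sides? H9-C5 and H4-N7 are new on the product side; H9-C9 and O4-H4 are gone. H9 passes from C9 to C5, and H4 passes from O4 to N7. C9-O4 rises to a double bond, and C5-N7 drops to a single bond.

A reaction energy is the difference between the separate, relaxed molecules of the two sides; one set of geometries, optimised at B3LYP-D3(BJ)/def2-SVP, serves both levels; the energies are electronic, in the gas phase. This step's reaction energy reads 2.7 kcal/mol at M06-2X/def2-TZVP and 1.5 kcal/mol at ωB97M-V/def2-TZVP; that is a shift of -1.2 kcal/mol. Among the 168 steps counted for this class, the shift has its median at -1.2 kcal/mol; -1.6 kcal/mol to -0.9 kcal/mol holds eight of ten; among those counted, this step lies inside that span. For a further step of this class, its reaction energy at M06-2X/def2-TZVP less 1.2 kcal/mol stands for the one at ωB97M-V/def2-TZVP, with a margin of 0.4 kcal/mol, as far as that span reaches from the median; the margin tells how well the one level can stand in for the other in this class, not how accurate either is. Worked on this step, 2.7 kcal/mol less 1.2 kcal/mol makes 1.5 kcal/mol: the value at ωB97M-V/def2-TZVP, to the tenth.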